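The structures as drawn, `c1ccc([C:4]#[N+:7][S-:6])cc1.CO/[CH:5]=[CH:8]\C>>CO[C@H:5]1[S:6][N:7]=[C:4](c2ccccc2)[C@H:8]1C`, place a phenyl group on C4, the carbon end of the chain C4, N7, S6, with a formal positive charge on N7 and a formal negative charge on S6. On the alkene, C5 carries a methoxy group and C8 a methyl group. As drawn, from left to right, this step is a 1,3-dipolar cycloaddition of a nitrile sulfide to an alkene. The new bonds are C4-C8 and S6-C5, while C8-C5 drops to a single bond and C4-N7 drops to a double bond. The product is a five-membered ring of sulfur, nitrogen and three carbons.

The forecaster reasoned that the oxygen lone pair would push electron density onto C8 and that C8 would attack the electrophilic C4. C5 should carry partial positive character and should pair with the soft sulfur S6, and this matching of charges should ease the barrier relative to an unactivated alkene. Conjugation of the phenyl group with the dipole was thought to raise the barrier slightly. The forecaster judged the dipole fragile and high in energy, and it expected the absence of solvent to leave the charge complementarity undamped. For the reaction energy, the forecaster reasoned that two new sigma bonds would replace the alkene pi bond and the weaker pi component of the dipole. Closing the dipole into a ring with a normal imine unit should release energy, and the weaker carbon-sulfur and nitrogen-sulfur bonds should temper that gain somewhat relative to oxygen analogues.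

For the calculation itself, unless the sentence names something else, read every energy as electronic energy at ωB97M-V/def2-TZVP on geometries from B3LYP-D3(BJ)/def2-SVP in the gas phase and every barrier as measured from the separated molecules. The saddle point then stands at a 9.1 kcal/mol barrier at ωB97M-V/def2-TZVP//B3LYP-D3(BJ)/def2-SVP in the gas phase, in electronic energy, above the separated molecules. Concerning the height of this climb, the blind forecast of 11.0 kcal/mol for the barrier in electronic energy above the separated molecules at ωB97M-V/def2-TZVP//B3LYP-D3(BJ)/def2-SVP in the gas phase lies 1.9 kcal/mol over the calculated value and counts as a hit.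

The first correction to the bare electronic energy is the zero-point term, which gives a 10.1 kcal/mol barrier at ωB97M-V/def2-TZVP//B3LYP-D3(BJ)/def2-SVP in the gas phase, in electronic energy with zero-point energy, above the separated molecules. The enthalpy of activation is the enthalpy difference between the saddle point and the separated molecules, the electronic energy corrected for zero-point and thermal motion at constant pressure. Its value here is a 9.6 kcal/mol barrier at ωB97M-V/def2-TZVP//B3LYP-D3(BJ)/def2-SVP in the gas phase, in enthalpy, above the separated molecules. Passing to free energy, the calculation places the saddle point at a 23.1 kcal/mol barrier at ωB97M-V/def2-TZVP//B3LYP-D3(BJ)/def2-SVP in the gas phase, in free energy (harmonic, 1 atm), above the separated molecules. Treating the low modes differently brings a 23.4 kcal/mol barrier at ωB97M-V/def2-TZVP//B3LYP-D3(BJ)/def2-SVP in the gas phase, in free energy (low modes after Grimme, 1 atm), above the separated molecules. A change of standard state gives a 21.2 kcal/mol barrier at ωB97M-V/def2-TZVP//B3LYP-D3(BJ)/def2-SVP in the gas phase, in free energy (harmonic, 1 M), above the separated molecules. The same change with the Grimme treatment gives a 21.5 kcal/mol barrier at ωB97M-V/def2-TZVP//B3LYP-D3(BJ)/def2-SVP in the gas phase, in free energy (low modes after Grimme, 1 M), above the separated molecules.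

The geometries can stay fixed while the method changes. On the geometries optimised at B3LYP-D3(BJ)/def2-SVP, the saddle point's and those of the minima on both sides, the barrier in electronic energy above the separated molecules in the gas phase comes to 3.5 kcal/mol at B3LYP-D3(BJ)/def2-SVP, 3.1 kcal/mol at PBE0-D3(BJ)/def2-SVP, 9.1 kcal/mol at ωB97X-D/6-311+G(d,p) and 9.1 kcal/mol at ωB97M-V/def2-TZVP. For the first comparison, from B3LYP-D3(BJ)/def2-SVP to PBE0-D3(BJ)/def2-SVP//B3LYP-D3(BJ)/def2-SVP the barrier, counted from the separated molecules, moves by 0.4 kcal/mol: the two values count as about the same; both barriers are in electronic energy in the gas phase. In the second, from B3LYP-D3(BJ)/def2-SVP to ωB97X-D/6-311+G(d,p)//B3LYP-D3(BJ)/def2-SVP the barrier, counted from the separated molecules, rises by 5.6 kcal/mol; both barriers are in electronic energy in the gas phase.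

The path ends in the ring. The geometry's own method gives a reaction energy of -30.0 kcal/mol at B3LYP-D3(BJ)/def2-SVP in the gas phase, in electronic energy, between the minima at the two ends of the path. The reference method gives a reaction energy of -41.0 kcal/mol at ωB97M-V/def2-TZVP//B3LYP-D3(BJ)/def2-SVP in the gas phase, in electronic energy, between the minima at the two ends of the path. The separated species give a reaction energy of -49.7 kcal/mol at ωB97M-V/def2-TZVP//B3LYP-D3(BJ)/def2-SVP in the gas phase, in electronic energy, between the separate, relaxed molecules of the two sides. The blind forecast of -52.0 kcal/mol for the reaction energy in electronic energy between the separate, relaxed molecules of the two sides at ωB97M-V/def2-TZVP//B3LYP-D3(BJ)/def2-SVP in the gas phase lies 2.3 kcal/mol under the calculated value.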